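`C=C/[CH:3]=[N+:7](/C)[O-:4].CC(=O)[C:2]#[CH:6]`

Two bonds have to be made, C3-C6 and O4-C2, and in the same step C3-N7 drops to a single bond and C6-C2 drops to a double bond; no bond breaks as drawn. One of the two molecules is `C=C/[CH:3]=[N+:7](/C)[O-:4]`. Its reacting unit is the chain C3, N7, O4: C3 is double-bonded to N7, and N7 is single-bonded to O4. As drawn, N7 carries a formal positive charge and O4 a formal negative charge, and the molecule as a whole is neutral. C3 bears one hydrogen and a vinyl group. N7 bears a methyl group, which gives it three neighbours: C3, O4 and the methyl carbon. O4 has N7 as its one neighbour. The other molecule is `CC(=O)[C:2]#[CH:6]`, a ketone with a terminal triple bond. C2 and C6 are the two ends of its triple bond. C6 bears one hydrogen, and C2 bears an acetyl group, so the carbonyl carbon stands directly next to a reacting atom. The product is `C=C[C@@H:3]1[N:7](C)[O:4][C:2](C(C)=O)=[CH:6]1`. Its five-membered ring runs from C3 to N7, from N7 to O4, from O4 to C2, from C2 to C6 and from C6 back to C3, with nitrogen and oxygen as neighbours in the ring. The ring has one double bond, between C2 and C6. The vinyl group stays on C3, now a stereocentre with four different neighbours: hydrogen, the vinyl group, N7 and C6. The methyl group stays on N7, which is now a neutral ring nitrogen. The acetyl group stays on C2, the ring carbon that also holds O4. The hydrogen stays on C6. The vinyl double bond and the carbonyl group are drawn unchanged on both sides of the arrow, and the product carries no formal charges.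

34 reactions that we have computed ourselves make up a card of this reaction's class: each, as drawn, a 1,3-dipolar cycloaddition of a nitrone to an alkyne, each with a path that joins its two ends; all of them vary in the group on the nitrone's carbon and in the group on the triple bond. A barrier counts from the separated molecules; all energies are electronic, at ωB97M-V/def2-TZVP//B3LYP-D3(BJ)/def2-SVP in the gas phase. The card's barriers have a median of 10.7 kcal/mol; eight of ten lie between 8.3 kcal/mol and 14.9 kcal/mol. The card's test on itself: each member is left out in turn and given the median of the others; the mean absolute error is 1.8 kcal/mol, and 65% of the estimates lie within two kcal/mol. The card's estimate for this reaction, made without it, comes to 10.7 kcal/mol. Its calculated barrier is 10.4 kcal/mol. That lies inside the span of the card's middle eight tenths. The estimate is 0.3 kcal/mol too high; this miss is smaller than the card's mean error, 1.8 kcal/mol. At the saddle point, C3-C6: between 2.05 Å and 2.23 Å in eight of ten of the card's reactions, 2.17 Å by the card's estimate, 2.05 Å in the calculation; O4-C2: between 2.03 Å and 2.27 Å in eight of ten of the card's reactions, 2.11 Å by the card's estimate, 2.19 Å in the calculation. Judged by how far the bond changes have come, the transition state is early.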